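How does the radical on this aromatic ring reach the allyl group, and how high is the barrier to that step?

Let us read the drawing first: `c1cc(OC)c([c:3]c1C(/C=C\Nc1c(C)cc(-c2sc3c(n2)ccc(c3)OC)cc1)=O)OC[CH:1]=[CH2:2]>>c1cc([c:3]2c(c1OC)OC[CH:1][CH2:2]2)C(=O)/C=C\Nc1c(cc(-c2sc3cc(ccc3n2)OC)cc1)C`. C3 is the radical carbon of the ring. One neighbour of C3 bears the allyl ether oxygen, and the other bears the ketone carbonyl group. The methoxy group sits on the ring carbon next to the one with the allyl ether. In the allyl group, C2 is the terminal methylene carbon and C1 is joined to the methylene group next to the oxygen.

Two changes can be read off the drawing: C2-C3 forms and C2-C1 turns into a single bond. In the product, the radical centre is on C1.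

The drawing shows an attack of an aryl radical on an allyl group that makes a six-membered ring.

The forecaster reasoned that an aryl radical is very reactive. It expected the new carbon-carbon single bond to pay well for the lost alkene pi bond. It expected a small intrinsic barrier and an early transition state. The forecaster reasoned that the short tether would distort the approach to C2 and raise the cost. The forecaster judged that freezing the rotations of the allyl chain would cost a little free energy too. The forecaster expected the early transition state to keep the forming C2-C3 bond long. The ring constraint should shorten it slightly.

Now for the geometries. The reactant has a C2-C1 separation of 1.32 Å at the reactant end. The transition state shows C2-C3 measuring 2.28 Å at the saddle point, alongside C2-C1 at 1.35 Å at the saddle. The guess of 2.29 Å for C2-C3 proved 0.01 Å too long. The product has C2-C3 of length 1.51 Å at the end of the path, alongside C2-C1 at 1.49 Å at the path's end.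

Now the energies, for which we use the setting: gas-phase free energy (298 K, 1 atm, low modes after Grimme), with barriers counted from the minimum at the start of the path. The origin of both geometries and energies is a neural network potential named OrbMol v2. This ring closure has an 8.9 kcal/mol barrier. The blind guess of 9.0 kcal/mol for the barrier came out 0.1 kcal/mol too high. The barrier rests on a single starting conformer.

And where does the step finish? The calculation reports a reaction energy that comes to -31.1 kcal/mol from one end of the path to the other. The potential approximates ωB97M-V with def2-TZVPD.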